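`C[N:5]=[N+:6]=[N-:8].CC(C)(C)C[C:9]#[CH:4]`

The ring of atoms in which the bonds change has five members: N5, N6 and N8 of the azide `C[N:5]=[N+:6]=[N-:8]`, and C9 and C4 of the alkyne `CC(C)(C)C[C:9]#[CH:4]`. Written as one equation, the step is `C[N:5]=[N+:6]=[N-:8].CC(C)(C)C[C:9]#[CH:4]>>CC(C)(C)C[c:9]1[n:8][n:6][n:5](C)[cH:4]1`. As drawn, from left to right, this step is a 1,3-dipolar cycloaddition of an azide to an alkyne. In the azide, a chain of three nitrogen atoms runs from N5 through N6 to N8; N5 carries the methyl group, N6 bears the formal positive charge and N8 the formal negative charge. In the alkyne, C4 and C9 are joined by a triple bond; C4 is the terminal carbon and carries one hydrogen, whereas C9 carries a methylene group, which in turn bears a tert-butyl group. The product as drawn carries no formal charges. Two bonds form, N5-C4 and N8-C9, and they close the ring of the product `C[n:5]1[cH:4][c:9](CC(C)(C)C)[n:8][n:6]1`. The drawing thus places the methyl group on N5 next to the hydrogen-bearing C4, and the methylene group on C9 next to N8. What the drawing leaves open is the path: how high the energy climbs, where the transition state lies on the way, and in what order N5-C4 and N8-C9 change. Throughout, the charges are IAO charges and the bond orders are of Wiberg's kind, in the IAO basis. The level is B3LYP-D3(BJ)/def2-SVP in the gas phase and the energies are given in electronic energy, unless something else is named; a barrier is counted from the complex of the two partners. The atoms to watch along the path are the pairs N5 and C4, and N8 and C9. At 4% of the stretch of the path in which the bonds change the electronic energy at B3LYP-D3(BJ)/def2-SVP in the gas phase is 14.5 kcal/mol above the complex of the two partners, with N5-C4 at 2.44 Å (bond order 0.08), N8-C9 at 2.52 Å (0.07). Where does the transition state lie? The transition state comes at 30% of the stretch of the path in which the bonds change. How high does it stand? The calculation finds a barrier of 20.0 kcal/mol at B3LYP-D3(BJ)/def2-SVP in the gas phase, in electronic energy, above the complex of the two partners. Right beside it stands a barrier of 23.9 kcal/mol at ωB97M-V/def2-TZVP//B3LYP-D3(BJ)/def2-SVP in the gas phase, in electronic energy, above the complex of the two partners. How far have N5-C4 and N8-C9 come at that saddle point in bond order? The two forming bonds have made 22% of their change in bond order at the transition state, on average: by that measure (under 40% early, over 60% late) it is early; where it lies on the way, in per cent of the stretch, is another measure. Does one of the two stand further along there? At the transition state, N5-C4 and N8-C9 are about equally far along. Do N5-C4 and N8-C9 change together along the path, or one after the other? Along the path N5-C4 and N8-C9 change together. The path runs in one stage. At which point of the stretch does each reach the midpoint of its change? N5-C4 reaches half of its change at 54% of the stretch of the path in which the bonds change, and N8-C9 reaches half of its change at 55% of that stretch. The same two pairs of atoms, N5 with C4 and N8 with C9, are the ones to read at the next point. At 98% of the stretch of the path in which the bonds change the electronic energy at B3LYP-D3(BJ)/def2-SVP in the gas phase is 49.4 kcal/mol below the complex of the two partners, with N5-C4 at 1.44 Å (bond order 1.18), N8-C9 at 1.42 Å (1.24). The point at 98% of that stretch is not the path's end: its energy stands 20.1 kcal/mol above the minimum at the product end of the path. The step has a reaction energy of -69.5 kcal/mol at B3LYP-D3(BJ)/def2-SVP in the gas phase, in electronic energy, between the minima at the two ends of the path.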